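Question: for the ring-forming addition of `C=C/C=C\C` to `C=CC(=O)N(C)C`, say from the structures which bonds change, and then state how high the barrier is at each level of theory applied to the optimised stationary points.

Answer. Start with the groups on the reacting atoms, using the labelled reaction `C/[CH:8]=[CH:9]\[CH:1]=[CH2:5].CN(C)C(=O)[CH:3]=[CH2:7]>>CN(C)C(=O)[C@@H:3]1[CH2:5][CH:1]=[CH:9][C@H:8](C)[CH2:7]1`. The diene `C/[CH:8]=[CH:9]\[CH:1]=[CH2:5]` has four reacting carbons in a row: C5, C1, C9 and C8. C5 is an unsubstituted methylene end. C8, the other terminus, carries a methyl group. The alkene partner `CN(C)C(=O)[CH:3]=[CH2:7]` reacts through C3 and C7. C3 bears the dimethylamide group through its carbonyl carbon, and C7 is a methylene end.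

The product `CN(C)C(=O)[C@@H:3]1[CH2:5][CH:1]=[CH:9][C@H:8](C)[CH2:7]1` tells which ends have met. C5-C3 forms, and C8-C7 forms. The unsubstituted diene terminus is therefore joined to the carbon that bears the dimethylamide group, and the methyl-bearing terminus to the methylene end of the alkene. Inside the diene, C5-C1 drops to a single bond, C9-C8 drops to a single bond, and C1-C9 rises to a double bond. In the alkene partner, C3-C7 drops to a single bond. The product as drawn is a cyclohexene in which C3 and C8 are stereocentres.

At the saddle point the reacting atoms form a ring of six atoms. The diene is s-cis there and the approach is exo.

What remains open are the energies. How high is the barrier, what is the reaction energy, and how does each number depend on the level named with it? A convention comes before any of them: the level is B3LYP-D3(BJ)/def2-SVP in the gas phase and the energies are given in electronic energy, unless something else is named; a barrier is counted from the separated molecules.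

The saddle point and the minima on both sides were optimised once, and every further number is a single point on those structures. For the step as optimised, the calculation finds a barrier in electronic energy above the separated molecules at B3LYP-D3(BJ)/def2-SVP in the gas phase that comes to 14.4 kcal/mol. The product side lies at a reaction energy in electronic energy between the separate, relaxed molecules of the two sides at B3LYP-D3(BJ)/def2-SVP in the gas phase that comes to -45.4 kcal/mol.

Three single points come next, one after another. Here the step has a barrier in electronic energy above the separated molecules at B3LYP/def2-SVP//B3LYP-D3(BJ)/def2-SVP in the gas phase that comes to 25.9 kcal/mol. At B3LYP-D3(BJ)/def2-SVP, in electronic energy, the D3(BJ) dispersion term lowers the barrier, counted from the separated molecules, by 11.4 kcal/mol. The matching energy of the step is a reaction energy in electronic energy between the separate, relaxed molecules of the two sides at B3LYP/def2-SVP//B3LYP-D3(BJ)/def2-SVP in the gas phase that comes to -36.9 kcal/mol.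

Two single points remain. One of them yields a barrier in electronic energy above the separated molecules at PBE0-D3(BJ)/def2-TZVP//B3LYP-D3(BJ)/def2-SVP in the gas phase that comes to 15.7 kcal/mol, beside a reaction energy in electronic energy between the separate, relaxed molecules of the two sides at PBE0-D3(BJ)/def2-TZVP//B3LYP-D3(BJ)/def2-SVP in the gas phase that comes to -49.9 kcal/mol. In electronic energy in the gas phase, the change from B3LYP-D3(BJ)/def2-SVP to PBE0-D3(BJ)/def2-TZVP//B3LYP-D3(BJ)/def2-SVP raises the barrier, counted from the separated molecules, by 1.3 kcal/mol.

The other returns a barrier in electronic energy above the separated molecules at ωB97X-D/def2-TZVP//B3LYP-D3(BJ)/def2-SVP in the gas phase that comes to 22.1 kcal/mol, beside a reaction energy in electronic energy between the separate, relaxed molecules of the two sides at ωB97X-D/def2-TZVP//B3LYP-D3(BJ)/def2-SVP in the gas phase that comes to -47.0 kcal/mol. In electronic energy in the gas phase, the change from B3LYP-D3(BJ)/def2-SVP to ωB97X-D/def2-TZVP//B3LYP-D3(BJ)/def2-SVP raises the barrier, counted from the separated molecules, by 7.7 kcal/mol.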